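I have drawn this reaction, `O=[C:8]=[CH:3]Cl.CCC[CH:2]=[O:4]>>CCC[C@@H:2]1[C@@H:3](Cl)[C:8](=O)[O:4]1`: which bonds change in it, and how high is its barrier?

Start with the bonds to be made, and take the labels straight from your drawing. C3-C2 forms and C8-O4 forms, so two new bonds appear, both in the same step. No bond breaks outright: C3-C8 drops to a single bond and C2-O4 drops to a single bond. Each of these two double bonds survives as a single bond, and each new bond joins an atom of one of them to an atom of the other.

Now look at the two partners one at a time. One is a ketene: C8 stands in the middle of a pair of double bonds, one to the unlabelled oxygen and one to C3, and C3 carries the chlorine and one hydrogen. The other is butanal: C2 is the carbonyl carbon, with O4 as its oxygen, and it also carries one hydrogen and the propyl chain.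

Counting neighbours helps you keep track of the atoms. C2 starts with three neighbours and ends with four, gaining C3. C3 also starts with three and ends with four, gaining C2. C8 starts with two and ends with three, gaining O4. O4 starts with one and ends with two, gaining C8. The unlabelled oxygen stays on C8 as a carbonyl oxygen, and the chlorine stays on C3.

Trace the product around its ring: C2 to C3, C3 to C8, C8 to O4, and O4 back to C2. That is a four-membered ring, a lactone, with the propyl chain on C2, the chlorine on C3 and the carbonyl at C8. C2 and C3 are stereocentres as drawn, and neither was one in the starting materials.

No structure was relaxed in a solvent: each number there rests on single points at the gas-phase geometries and is set against the gas phase; energies are electronic, at B3LYP-D3(BJ)/def2-SVP, the barrier counted from the complex of the two partners; 0.5 kcal/mol or less counts as about the same. For the step as drawn, the calculation finds a barrier of 19.5 kcal/mol in the gas phase. The conductor-like model lowers the barrier by 3.2 kcal/mol in acetonitrile and lowers it by 1.6 kcal/mol in toluene. SMD lowers the barrier by 3.9 kcal/mol in acetonitrile and lowers it by 1.9 kcal/mol in toluene. The two continuum models part most for acetonitrile: SMD gives a barrier 0.7 kcal/mol lower than the conductor-like model. Charges are IAO charges. The labelled atoms are C3 and C8 of the ketene and C2 and O4 of the aldehyde group; at them C3-C2 forms, C8-O4 forms, C3-C8 drops to a single bond and C2-O4 drops to a single bond. The labelled atoms bear 0.11 e less charge, whatever its sign, at the transition state than at the reactant end of the path. Take 100 steps computed alike whose labelled atoms bear over 0.10 e less charge, signs aside, at the transition state: acetonitrile in the conductor-like model lowers the barrier in 31 of them, leaves it about the same in 36 and raises it in 33; this step is among the 31 with the lower barrier; in SMD acetonitrile lowers this step's barrier.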